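How close can someone get to this transition state by reasoning from the structures alone?

Begin with what the forecaster could see: the structures, the bonds that change, the level, the medium and what was being asked. It could see no number from the calculation, neither an energy nor a length nor a bond order. This is the step it was shown: `CC(=O)[C:9]#[N+:4][N-:7]C.C[Si](C)(C)[C:3]#[CH:5]>>CC(=O)[c:9]1[n:4][n:7](C)[c:3]([Si](C)(C)C)[cH:5]1`. The step drawn here, read from left to right, is a 1,3-dipolar cycloaddition of a nitrile imine to an alkyne. Partner A is `C[N-:7][N+:4]#[C:9]C(C)=O`, which bears N4, N7 and C9, and partner B is `[CH:5]#[C:3][Si](C)(C)C`, which bears C3 and C5.

Read the drawing before anything else. In partner A, C9 carries the acetyl group and is joined to N4, and N4 is joined to N7, which carries the methyl group. In partner B, C3 carries the trimethylsilyl group and C5 carries a hydrogen. Two bonds form, C9-C5 and N7-C3. In the product, C9, N4, N7, C3 and C5 make up a five-membered ring.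

Now follow the forecaster from there. The forecaster reasoned that the acetyl group on C9 would make that end the more reactive one. It reasoned that N7 should be the softer and less reactive end. It expected the open, hydrogen-bearing C5 to take the first and strongest contact. The forecaster thought the silyl group on C3 would hinder approach at that carbon. It pictured that group as electron-donating, which should leave C3 suited to the nitrogen end. It expected unequal new bonds at the transition state, with the C9-C5 distance shorter than the N7-C3 distance. The forecaster reasoned that the step should release a great deal of energy. It concluded that the transition state should lie early on the path. It thought the dipole quite reactive. The forecaster reasoned that the acetyl group should ease the climb further by improving orbital matching with the silylated alkyne.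

Keep those lines of thought in mind, and let us take the calculation in order: geometry, then bonds, then orbitals, then energies.

The optimised saddle point has C9-C5 measuring 2.23 Å at the transition state. The forecast of 2.20 Å for C9-C5 proved 0.03 Å too short, which counts as a hit. On the nitrogen side, the same structure has N7-C3 measuring 2.89 Å. The forecast of 2.55 Å for N7-C3 proved 0.34 Å too short. For comparison, the path finishes with C9-C5 measuring 1.42 Å at the product end of the path and N7-C3 measuring 1.38 Å.

Turning to the bonds themselves, the charges are IAO charges and the bond orders are of Wiberg's kind, in the IAO basis, at B3LYP-D3(BJ)/def2-SVP. The saddle point carries a bond order of 0.20 for C9-C5 at the transition state and a bond order of 0.07 for N7-C3. Among the bonds already present, the calculation has a bond order of 1.53 for N4-N7, a bond order of 1.97 for C9-N4 and a bond order of 2.72 for C5-C3. Set against the whole path, C9-C5 has made 15% of its change in bond order, and N7-C3 has made 6% of its change in bond order. The two forming bonds have made 11% of their change in bond order on average. The blind forecast that the transition state would be early holds: this is an early transition state. As for the course of the path, along the path the bonds change in one stage. In sequence, along the path N7-C3 lags behind C9-C5.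

Next, the orbitals of the separate molecules. Partner A has the HOMO of partner A at -6.5 eV at B3LYP-D3(BJ)/def2-SVP and the LUMO of partner A at -1.6 eV at B3LYP-D3(BJ)/def2-SVP. Partner B has the HOMO of partner B at -7.5 eV at B3LYP-D3(BJ)/def2-SVP and the LUMO of partner B at 0.5 eV at B3LYP-D3(BJ)/def2-SVP. Pairing the two molecules each way round, the gap from the HOMO of partner B to the LUMO of partner A at B3LYP-D3(BJ)/def2-SVP, 5.9 eV, is smaller than the gap from the HOMO of partner A to the LUMO of partner B at B3LYP-D3(BJ)/def2-SVP, 6.9 eV.

That leaves the energies. The level is ωB97M-V/def2-TZVP//B3LYP-D3(BJ)/def2-SVP in the gas phase, the energies are given in electronic energy and a barrier is counted from the separated molecules, unless something else is named. Reaching the geometry of the saddle point costs each partner something, and the electronic distortion energy of partner B at B3LYP-D3(BJ)/def2-SVP in the gas phase, 1.4 kcal/mol, is smaller than that of partner A, 11.2 kcal/mol. The same structure carries an electronic interaction energy of -15.6 kcal/mol between the two distorted partners at the transition state at B3LYP-D3(BJ)/def2-SVP in the gas phase. The step as a whole comes with a reaction energy that comes to -109.9 kcal/mol in electronic energy between the separate, relaxed molecules of the two sides at ωB97M-V/def2-TZVP//B3LYP-D3(BJ)/def2-SVP in the gas phase.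

Now the climb itself. Level after level on the same structures (the saddle point and the minima on both sides, from B3LYP-D3(BJ)/def2-SVP), the barrier in electronic energy above the separated molecules in the gas phase reads 4.5 kcal/mol at B3LYP/6-31G(d), 3.0 kcal/mol at M06-2X/6-311+G(d,p), 3.9 kcal/mol at ωB97X-D/6-311+G(d,p) and 3.5 kcal/mol at ωB97M-V/def2-TZVP. The blind forecast of 11.5 kcal/mol for the barrier in electronic energy above the separated molecules at ωB97M-V/def2-TZVP//B3LYP-D3(BJ)/def2-SVP in the gas phase proved 8.0 kcal/mol too high.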